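`[O:7]=[CH2:1].C=[C:3](C)[CH:2](C)[NH2:9]`

The bonds you have to make, C1-C3 and O7-H9, and the bonds you have to break, C3-C2 and H9-N9, all stand in this reaction: `[O:7]=[CH2:1].C=[C:3](C)[CH:2](C)[NH2:9]>>[H]/[N:9]=[CH:2]\C.C=[C:3](C)[CH2:1][OH:7]`. In this step a carbon-carbon bond forms, a hydrogen-oxygen bond forms, a carbon-carbon bond breaks, a hydrogen-nitrogen bond breaks, a carbon-nitrogen single bond becomes a double bond and a carbon-oxygen double bond becomes a single bond; the steps of its class, steps that start from two molecules, taken from a public data set and computed anew, all share this pattern of bonds between the same elements. In the steps of one class the same bonds change and the same ones share an atom; the members have at most 10 non-hydrogen atoms.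

What are the two molecules you start from? The small one is formaldehyde: C1 carries two hydrogens and a double bond to O7. The other is a primary amine with five carbons. Its C2 bears a methyl group, one hydrogen, the nitrogen N9 and the alkene carbon C3. C3 in turn bears a methyl group and a double bond to a terminal methylene. N9 carries two hydrogens, and H9 is one of them. Which atoms meet? C1 joins C3, the alkene carbon that held C2, and O7 takes H9 from N9. C2-N9 rises to a double bond, and C1-O7 drops to a single bond. At the saddle point the reacting atoms C1, C3, C2, N9, H9 and O7 form a ring of six atoms. What do you get out? You get two molecules: an imine whose N9 bears one hydrogen, and an alcohol whose C3 now bears C1, with O7 and H9 as the hydroxyl group on C1.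

The geometries come from B3LYP-D3(BJ)/def2-SVP; the barriers, electronic energies in the gas phase, count from the separated molecules. +11.8 kcal/mol: by so much this step's barrier moves from B3LYP-D3(BJ)/def2-SVP, 39.2 kcal/mol, to ωB97M-V/def2-TZVP, 51.0 kcal/mol. The class's own record, 98 steps computed alike: a median move of +10.1 kcal/mol, eight of ten from +8.2 kcal/mol to +12.1 kcal/mol: this step lies inside that span. The barrier at ωB97M-V/def2-TZVP of a next step computed alike is estimated by its barrier at B3LYP-D3(BJ)/def2-SVP with the class's median added, give or take 2.0 kcal/mol: of the steps counted, eight of ten or more bear that out. With nothing added this step's barriers at B3LYP-D3(BJ)/def2-SVP and at ωB97M-V/def2-TZVP lie 11.8 kcal/mol apart; with the median added the sum reads 49.3 kcal/mol and misses by 1.7 kcal/mol: within the allowance. This step belongs to the 98 steps counted.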